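The bonds to be made and broken, named by their atom labels, can be read from the reaction as drawn: `[BH3-:7][NH3+:6].Brc1ccc(C[CH:8]=[O:9])cc1>>[BH2:7][NH2:6].Brc1ccc(C[CH2:8][OH:9])cc1`. The step drawn here, read from left to right, is a transfer of two hydrogens from an amine borane to a carbonyl group. H6-O9 and H7-C8 form, H6-N6 and B7-H7 break, and all four changes belong to the same step.

The amine borane `[BH3-:7][NH3+:6]` has two heavy atoms, B7 and N6, joined to each other. Each carries three hydrogens: H7 is one of the three on B7, and H6 is one of the three on N6. As drawn, B7 bears a formal negative charge and N6 a formal positive charge, and the molecule as a whole is neutral. The two hydrogens that move therefore start on neighbouring atoms of one small molecule.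

The second partner, `[O:9]=[CH:8]Cc1ccc(Br)cc1`, is an aldehyde. Its carbonyl carbon C8 bears one hydrogen and a methylene group, and its oxygen O9 is bonded to C8 alone. The methylene group links C8 to a benzene ring, and a bromine atom sits on that ring para to the chain. The ring and the bromine are thus attached to the reacting carbon through the methylene group, and neither is bonded to a reacting atom.

Now the account of the step. H7 goes from B7 to C8, and H6 goes from N6 to O9. C8-O9 drops to a single bond. The aldehyde has become the primary alcohol `[OH:9][CH2:8]Cc1ccc(Br)cc1`, in which C8 bears two hydrogens, one of them the former H7, along with the same methylene group, while O9 bears the former H6 and forms a hydroxyl group. The amine borane has become `[BH2:7][NH2:6]`, in which B7 and N6 each keep two hydrogens and neither carries a formal charge as drawn. B7-N6 is drawn as a single bond on both sides of the arrow. The benzene ring, its bromine atom and the methylene group are drawn the same on both sides.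

Counted from the complex of the two partners, the energies are electronic, at B3LYP-D3(BJ)/def2-SVP in the gas phase; how far a bond has come is measured by the share made of its change in Wiberg bond order from end to end of the path. The barrier comes to 9.1 kcal/mol, the reaction energy to -18.4 kcal/mol. The saddle point in numbers: H6-O9 1.38 Å (bond order 0.29), H7-C8 1.37 Å (bond order 0.44), H6-N6 1.15 Å (bond order 0.61) and B7-H7 1.38 Å (bond order 0.50). The 97 steps of its class, computed alike, have a median of 38% for how far the four forming and breaking bonds have come at the saddle point, and eight of ten lie between 35% and 41%; here it is 39% on the mean: this step lies inside that span. Cut in two at their median reaction energy, -15.3 kcal/mol, these steps stand so: the more downhill half has its saddle points at a median of 38%, the other half at 39%: within a point of each other: in this class the two halves do not part; this step is of the more downhill half. The 87 classes computed alike, cut in three by their median reaction energies: in the most downhill third (-107.9 kcal/mol to -31.5 kcal/mol) the classes' saddle points lie at a median of 27%, in the middle third at 39%, in the third at the uphill end (-9.5 kcal/mol to +39.7 kcal/mol) at 51%; this step's class, at -15.3 kcal/mol, is of the middle third; for related steps textbooks know this direction, the more downhill the earlier the saddle point, as the Hammond postulate. A next step of this step's class has 3 points to allow for around the class's median: eight of ten or more of its steps keep within that.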